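Start with what sits on and next to the reacting atoms in `c1ccc(-c2cc[n:5]cc2)cc1.C[C:1](=[O:9])[O:7][OH:8]>>c1ccc(-c2cc[n+:5]([O-:8])cc2)cc1.C[C:1]([OH:9])=[O:7]`. As drawn, from left to right, this step is an oxidation of a pyridine at nitrogen to its N-oxide by a peracid.

What is bonded to N5 in the pyridine? You find two ring carbons, each bearing one hydrogen. N5 itself carries no hydrogen and no formal charge. The ring has six atoms, five carbons and N5, and a phenyl group stands on the ring carbon across from N5.

And the other molecule? It is peracetic acid. C1 bears a methyl group, a double bond to O9 and a single bond to O7. O7 is joined to O8, and O8 bears H8.

Which bonds change? N5-O8 forms and O8-O7 breaks: O8 passes from O7 to N5. O8-H8 breaks and H8-O9 forms: H8 passes from O8 to O9. What becomes of C1? C1-O9 drops to a single bond, and O7-C1 rises to a double bond.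

Now read the right-hand side. In the oxidised ring, N5 has a formal positive charge, and O8, bonded to N5 alone, has a formal negative charge. The other product is acetic acid, where O9 bears the former H8 as a hydroxyl group and O7 is the carbonyl oxygen on C1.

Every barrier is taken from the separated molecules; every barrier here is an electronic energy at B3LYP-D3(BJ)/def2-SVP; nothing was optimised in a solvent model: the gas-phase geometries are kept, and the energy in such a model is computed on them as they are. In the gas phase this step's barrier is 12.0 kcal/mol; in a conductor-like polarizable continuum model of acetonitrile it is 7.4 kcal/mol; that makes a shift of -4.6 kcal/mol. Across the 56 steps counted in this class, the shifts centre on a median of -4.6 kcal/mol, with eight of ten inside -5.3 kcal/mol to -3.6 kcal/mol; this step is one of the counted; it lies within that span. Turning to a further step of this class, the barrier in the conductor-like model of acetonitrile is estimated as the one in the gas phase less 4.6 kcal/mol; the margin on that is 1.0 kcal/mol, the span's greatest distance from the median; the margin takes up the spread of the shift: how near a continuum model comes to a real solvent is another matter. For the step at hand, 12.0 kcal/mol less 4.6 kcal/mol gives 7.4 kcal/mol, the very value computed in the conductor-like model of acetonitrile, to the tenth; the barrier in the gas phase, left as it is, lies 4.6 kcal/mol from the value computed in the conductor-like model of acetonitrile.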